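Student: Looking only at the structures, how far can I get with this step: `C[Si](C)(C)[C:9](C)=[CH2:10].C[C:8](=[O:6])[O:4][OH:3]>>C[Si](C)(C)[C@@:9]1(C)[CH2:10][O:3]1.C[C:8]([OH:6])=[O:4]`?

Tutor: The forecaster reasoned from these structures alone that O3 would go to C9 and C10 at once. Before we follow that thought, let us name what you are looking at. The step drawn here, read from left to right, is an epoxidation of an alkene by a peracid (the Prilezhaev reaction). Partner A is `[CH2:10]=[C:9](C)[Si](C)(C)C`, which bears C9 and C10, and partner B is `C[C:8](=[O:6])[O:4][OH:3]`, which bears O3, O4, O6, H3 and C8. Now read the drawing slowly, atom by atom. In partner B, C8 carries a methyl group and is doubly bonded to O6, and O4 links C8 to O3, which holds H3. In partner A, C9 carries a methyl group and a trimethylsilyl group, and C10 is a methylene end. Three bonds form, C10-O3, C9-O3 and H3-O6, and two break, O3-O4 and O3-H3. On the acid side, C8-O6 drops to a single bond and O4-C8 rises to a double bond, and C10-C9 drops to a single bond as well.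

Now back to what the forecaster made of these groups. The forecaster reasoned that the silyl group would hinder approach to C9. The forecaster concluded that the bond from C9 to O3 should stay long at the transition state. O3-O4 was expected to be stretched but still short of broken. The forecaster judged that the two carbon-oxygen bonds would be long and that O3-O4 would be only partly lengthened, so it concluded that the transition state should sit in the central region. The climb was expected to pair an electronic cost with a free-energy penalty for the translation and rotation lost when two molecules meet.

So much for the reasoning; now we open the calculated structure, one bond at a time. Begin with the bond to C9, which shows a C9-O3 distance of 2.15 Å at the transition state, on its way to a C9-O3 distance of 1.46 Å at the product end of the path. The blind forecast of 2.25 Å for C9-O3 at the transition state was 0.10 Å too long, which counts as a hit. Beside it, C9-O3 at the transition state, 2.15 Å, is longer than C10-O3, 2.05 Å. Now turn to the peroxide link that must break: the path opens with an O3-O4 distance of 1.43 Å at the reactant end of the path and reaches an O3-O4 distance of 1.85 Å at the transition state. The forecast of 1.87 Å for O3-O4 was 0.02 Å too long, which counts as a hit. For the proton H3, O3-H3 at the transition state, 1.01 Å, is shorter than H3-O6, 1.61 Å.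

Lengths are one measure, and bond orders are another. A word on terms: bond orders are Wiberg bond orders in the IAO basis and charges are IAO charges, at B3LYP-D3(BJ)/def2-SVP. Take the two carbon-oxygen contacts side by side: C10-O3 has made 36% of its change in bond order at the transition state, and C9-O3 has made 29% of its change in bond order. On the side of the acid, O3-O4 has made 48% of its change in bond order, and O3-H3 has made 11% of its change in bond order. For the bond that will take up the proton, H3-O6 has made 16% of its change in bond order. On average the several forming and breaking bonds stand at 28% of their change in bond order. The blind forecast that the transition state would be central does not hold: this is an early transition state.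

The shape of the path comes next. The path has a single stage. Within that stage, along the path O3-O4 changes before O3-H3, and along the path H3-O6 and O3-H3 change together.

What about the flow of electrons between the partners? Partner A has given up 0.34 e of charge at the transition state, and partner B has taken up 0.34 e of charge at the transition state. At O4, place a charge of -0.16 e on O4 at the reactant end of the path beside a charge of -0.35 e on O4 at the transition state.

Finally, the energies. Unless something else is named, an energy here is a free energy (harmonic, 1 atm) at ωB97M-V/def2-TZVP on geometries from B3LYP-D3(BJ)/def2-SVP in the gas phase and a barrier is counted from the separated molecules. The step as a whole comes with a -47.0 kcal/mol reaction energy in free energy (harmonic, 1 atm) between the separate, relaxed molecules of the two sides at ωB97M-V/def2-TZVP//B3LYP-D3(BJ)/def2-SVP in the gas phase. For the climb to the transition state, the calculation arrives at a barrier that comes to 31.9 kcal/mol in free energy (harmonic, 1 atm) above the separated molecules at ωB97M-V/def2-TZVP//B3LYP-D3(BJ)/def2-SVP in the gas phase. The blind forecast of 26.0 kcal/mol for the barrier in free energy (harmonic, 1 atm) above the separated molecules at ωB97M-V/def2-TZVP//B3LYP-D3(BJ)/def2-SVP in the gas phase was 5.9 kcal/mol too low.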